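Before anything is claimed, the drawing: `[CH2:2]=[CH:4][CH:7]=[CH2:1].COC(=O)[C:8]#[C:6]c1ccccc1>>COC(=O)[C:8]1=[C:6](c2ccccc2)[CH2:1][CH:7]=[CH:4][CH2:2]1`.

The forecaster reasoned first that C6 and C8 were unequal ends of the triple bond. It reasoned that the ester group on C8 would pull electron density away and lower the acceptor orbital, whose largest lobe should sit on C6. The forecaster expected the end carbon C1 to engage C6 more strongly, so C1-C6 should be the shorter of the two forming bonds and C2-C8 the longer. The phenyl group on C6 should work the opposite way, so the difference between the two should stay moderate.

How high should the climb be? The forecaster argued that the ester group would ease the barrier. The phenyl group should partly offset that, since it would have to twist or give up some conjugation as C6 bent away from linearity. The forecaster guessed one figure from that balance.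

And what should the transition state look like? The forecaster reasoned that turning a triple bond and two double bonds into the bonds of the ring should be strongly exothermic, so the transition state should be early.

Each of those claims needs a number before it can be weighed, and the numbers need a setting. What kind of step is under discussion?

As drawn, from left to right, this step is a Diels-Alder reaction with an alkyne as the dienophile.

Turning an acyl group about its bond to the alkyne carbon can give more than one saddle point, and only one of them is given here, so its barrier is not shown to be the lowest; in a check of twelve reactions of ester and ketone alkynes (b3lyp-d3bj with def2-svp, three starts each, one group turned) two or three were found, the next about as high as the lowest on ten.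

Which atoms belong to which molecule also has to be fixed: partner A is `[CH2:2]=[CH:4][CH:7]=[CH2:1]`, which bears C1, C2, C4 and C7, and partner B is `COC(=O)[C:8]#[C:6]c1ccccc1`, which bears C6 and C8.

Is there a genuine saddle point joining the two sides? The optimised structure has a single imaginary frequency of 408i cm-1, and along the path the bonds change in one stage.

The two forming bonds can now be taken one at a time. For the bond at the ester end, the optimised structure has a C2-C8 distance of 2.23 Å at the transition state; the forecast of 2.38 Å for C2-C8 proved 0.15 Å too long, which counts as a hit. At the phenyl end the same structure has a C1-C6 distance of 2.34 Å. The forecast of 2.25 Å for C1-C6 proved 0.09 Å too short, which counts as a hit. Side by side, C1-C6 at the transition state, 2.34 Å, is longer than C2-C8, 2.23 Å. The forecast that C1-C6 would be the shorter of the two does not hold. How far do these distances still have to travel? The path ends with a C2-C8 distance of 1.51 Å at the product end of the path, along with a C1-C6 distance of 1.51 Å.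

Energies come next, and a sceptic asks what each one is counted against: here the level is ωB97M-V/def2-TZVP//B3LYP-D3(BJ)/def2-SVP in the gas phase, energies are told in electronic energy and a barrier is measured from the separated molecules, save where something else is named.

What does the climb consist of? Two costs and one return can be set apart. The electronic distortion energy of partner B at B3LYP-D3(BJ)/def2-SVP in the gas phase, 13.1 kcal/mol, is smaller than that of partner A, 15.6 kcal/mol. Against those costs stands an electronic interaction energy of -13.1 kcal/mol between the two distorted partners at the transition state at B3LYP-D3(BJ)/def2-SVP in the gas phase. The bookkeeping closes exactly: the 15.6 kcal/mol of electronic energy to distort partner A, the 13.1 kcal/mol of electronic energy to distort partner B and the electronic interaction energy of -13.1 kcal/mol between them add up to the barrier of 15.6 kcal/mol in electronic energy above the separated molecules at B3LYP-D3(BJ)/def2-SVP in the gas phase.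

Does a surrounding medium matter to that figure? For toluene, at B3LYP-D3(BJ)/def2-SVP, in electronic energy, the SMD (solvation model based on density) continuum model of toluene in place of the gas phase moves the barrier, counted from the separated molecules, by 0.7 kcal/mol: the two values count as about the same. For acetonitrile, at B3LYP-D3(BJ)/def2-SVP, in electronic energy, the SMD (solvation model based on density) continuum model of acetonitrile in place of the gas phase moves the barrier, counted from the separated molecules, by 0.4 kcal/mol: the two values count as about the same.

A careful reader will also ask how much hangs on the choice of functional and basis set. On the geometries optimised at B3LYP-D3(BJ)/def2-SVP, the saddle point's and those of the minima on both sides, the barrier in electronic energy above the separated molecules in the gas phase comes to 15.6 kcal/mol at B3LYP-D3(BJ)/def2-SVP, 18.2 kcal/mol at B3LYP-D3(BJ)/def2-TZVP, 20.8 kcal/mol at M06-2X/def2-TZVP, 15.8 kcal/mol at PBE0-D3(BJ)/def2-TZVP and 20.7 kcal/mol at ωB97M-V/def2-TZVP. The blind forecast of 21.0 kcal/mol for the barrier in electronic energy above the separated molecules at ωB97M-V/def2-TZVP//B3LYP-D3(BJ)/def2-SVP in the gas phase proved 0.3 kcal/mol too high, which counts as a hit.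

What lies at the far end of the path? The whole step comes with a reaction energy of -63.5 kcal/mol in electronic energy between the separate, relaxed molecules of the two sides at ωB97M-V/def2-TZVP//B3LYP-D3(BJ)/def2-SVP in the gas phase.

What are the electrons doing meanwhile? By bond order is meant the Wiberg bond order in the IAO basis, by charge the IAO charge, at B3LYP-D3(BJ)/def2-SVP.

Which pair of frontier orbitals stands closer? The gap from the HOMO of partner A to the LUMO of partner B at B3LYP-D3(BJ)/def2-SVP, 4.6 eV, is smaller than the gap from the HOMO of partner B to the LUMO of partner A at B3LYP-D3(BJ)/def2-SVP, 5.9 eV. Does charge actually pass between the molecules? Partner A has given up 0.11 e of charge at the transition state, and partner B has taken up 0.11 e of charge at the transition state.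

How much of each new bond exists at the saddle point? The calculation has a C2-C8 bond order of 0.31 at the transition state, with a C1-C6 bond order of 0.27. And what remains of the old bonding? In the same structure stand a C8-C6 bond order of 2.37, a C4-C7 bond order of 1.32 and a C2-C4 bond order of 1.56.

What share of the whole journey do the new bonds' figures represent? C2-C8 stands at 30% of its change in bond order, and C1-C6 stands at 26% of its change in bond order. On average the two forming bonds stand at 28% of their change in bond order.

As to the look of the saddle point, the blind forecast that the transition state would be early holds: the transition state is early.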